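`CC(C)C[C:3]([C:9](C)=[O:6])=[C:4]=[O:8].CO[C:1]#[CH:10]>>CO[c:1]1[c:4](=[O:8])[c:3](CC(C)C)[c:9](C)[o:6][cH:10]1`

`C[C:9](=[O:6])[C:3](c1cccnc1)=[C:4]=[O:8].CO[C:1]#[CH:10]>>CO[c:1]1[c:4](=[O:8])[c:3](-c2cccnc2)[c:9](C)[o:6][cH:10]1`

One class holds both reactions shown: taken from left to right as drawn, either one is a [4+2] cycloaddition of an alpha-oxoketene with an alkyne to a 4H-pyran-4-one.

The isobutyl member and the 3-pyridyl member start from the same alkyne, `[CH:10]#[C:1]OC`, with its methoxy group on C1 and its hydrogen on C10. In both members the other starting molecule is a ketene with C4 holding O8, and its C3 carries an acetyl group made up of C9, O6 and a methyl. So the left-hand side of each reaction holds two separate molecules. The right-hand side holds one molecule with a six-membered ring. Going round that ring from the oxygen, the atoms are O6, C10, C1, C4, C3 and C9. O8 now stands on C4 as a ring carbonyl oxygen.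

The right-hand side has two bonds that the left-hand side lacks: O6-C10 and C4-C1. No pair of atoms bonded on the left is parted on the right, but some bonds change. O6-C9 drops to a single bond, and so does C3-C4. The C10-C1 triple bond becomes a double bond. C9-C3 rises to a double bond.

The one group that changes sits on C3 on both sides. In the isobutyl member it is the isobutyl group, joined through its methylene end. In the 3-pyridyl member it is the 3-pyridyl group, joined through a ring carbon. C3 has its own bonds changing, C3-C4 and C9-C3, but it takes neither new bond. It stands next to C4, one end of C4-C1. Between C3 and the new O6-C10 bond lies C9.

The level B3LYP-D3(BJ)/def2-SVP and the gas phase are common to the four reaction energies; which member has the lower, that is the more negative, reaction energy is said only for differences above 1.0 kcal/mol; structures are not part of the comparison: reactants and products are those of B3LYP-D3(BJ)/def2-SVP, and so are the harmonic frequencies; both reaction energies are defined alike: the difference between the separate, relaxed molecules of the two sides, with the left-hand side subtracted; each free energy is that of ideal gases at 1 atm and 298.15 K; both reactions join two molecules into one; the entropy lost with the free motion of two molecules enters only the free energy, with a plus sign.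

The reaction energies in electronic energy are -67.4 kcal/mol (the isobutyl member) and -68.1 kcal/mol (the 3-pyridyl member): too close to call, the difference being 0.7 kcal/mol.

The isobutyl member has a reaction energy of -46.3 kcal/mol in free energy, the 3-pyridyl member one of -47.6 kcal/mol; the two differ by 1.3 kcal/mol, with the 3-pyridyl member the lower.

The difference, the 3-pyridyl member's reaction energy less the isobutyl member's, is what a formal exchange would cost or give: the 3-pyridyl member's reaction forwards together with the isobutyl member's backwards.

From electronic energy to free energy, +21.1 kcal/mol is the shift of the isobutyl member's reaction energy and +20.5 kcal/mol that of the 3-pyridyl member's; the difference between the two changes by 0.6 kcal/mol, from -0.7 kcal/mol to -1.3 kcal/mol.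

The count for this class covers 333 pairs built from 229 reactions: one reaction energy shifts by 18.8 kcal/mol and a pair's difference by 0.5 kcal/mol (median sizes); in eight pairs out of ten the difference changes by 1.1 kcal/mol at most; ranking is possible in electronic energy for 217 pairs: in free energy the ranking comes out the same in 201, opposite in none, too close to call in 16; this pair is one of the pairs counted for the class.

If a pair is a new one of this class, no correction is applied: the difference in electronic energy is taken over in free energy, and eight times out of ten that misses by 1.1 kcal/mol or less; of the 217 ranked pairs the ranking survives in 201; a difference changes by 0.5 kcal/mol in the median, a reaction energy on its own shifts by 18.8 kcal/mol: at least twice as much; the 1.1 kcal/mol reflects how the differences scatter, not how accurate the harmonic treatment is.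

This pair's own difference changes by 0.6 kcal/mol between the two settings, within the rule's 1.1 kcal/mol; no ranking can be given in electronic energy; in free energy the 3-pyridyl member is the lower.

How often such an estimate holds was counted on some computed cases of the class; for further cases it may hold less often.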